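Student: How high is the barrier when this diazo compound meets this alkyne, and where on the path does it stand?

Tutor: Start with the drawing, and read it group by group: `CC(=O)[CH:8]=[N+:4]=[N-:3].CC(C)(C)OC[C:7]#[CH:6]>>CC(=O)[C@H:8]1[N:4]=[N:3][C:7](COC(C)(C)C)=[CH:6]1`. On the left, C8 carries one hydrogen and an acetyl group, and it is joined to N4, which in turn is joined to the terminal nitrogen, N3. The formal charges sit on these two nitrogens: plus on N4, minus on N3. In the alkyne, C6 is the end carbon and still carries its hydrogen, while C7 carries a methylene group, and that methylene group leads through an oxygen to a tert-butyl group. So the acetyl group stands on one reacting carbon, the ether side chain on another, and N3 and N4 carry no group at all.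

As drawn, from left to right, this step is a 1,3-dipolar cycloaddition of a diazo compound to an alkyne.

Now compare the two sides of the drawing. Two bonds form, C8-C6 and N3-C7. The molecule on the right holds a five-membered ring, and its members are C8, N4, N3, C7 and C6. In that ring the acetyl group stays on C8 and the methylene group stays on C7. C8-N4 is drawn double on the left and drops to a single bond on the right. C6-C7 is drawn triple on the left and double on the right.

Two conventions come next. The setting, unless another is named: electronic energy, B3LYP-D3(BJ)/def2-SVP, the gas phase, with a barrier measured from the complex of the two partners. The bond orders are of Wiberg's kind, in the IAO basis. The path runs in one stage.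

Now walk along the path from the reactant end, and keep your eye on C8 and C6 on one side, N3 and C7 on the other. Where does the transition state lie? The transition state comes at 32% of the stretch of the path in which the bonds change. And how high does it stand? The calculation finds a barrier of 19.3 kcal/mol above the complex of the two partners, in electronic energy at B3LYP-D3(BJ)/def2-SVP in the gas phase. Beside it stands a barrier of 21.4 kcal/mol above the complex of the two partners, in electronic energy at ωB97M-V/def2-TZVP//B3LYP-D3(BJ)/def2-SVP in the gas phase. Is that transition state early or late? Early or late is judged here by the bond orders: on average the two forming bonds have come 28% of their way at the transition state (early under 40%, late over 60%), which makes it early; the place on the way, in per cent of the stretch, is a second measure.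

What do C8-C6 and N3-C7 look like further along? At 49% of the stretch of the path in which the bonds change, the electronic energy at B3LYP-D3(BJ)/def2-SVP in the gas phase is 14.2 kcal/mol above the complex of the two partners, with C8-C6 at 1.98 Å (bond order 0.59), N3-C7 at 2.13 Å (0.48).

Stay with C8-C6 and N3-C7. At 98% of that stretch the energy is -31.7 kcal/mol, with C8-C6 at 1.52 Å (bond order 0.99), N3-C7 at 1.56 Å (0.99).

From the point at 98% of that stretch the energy has 11.0 kcal/mol yet to fall to the minimum at the product end of the path. The step has a -42.7 kcal/mol reaction energy between the minima at the two ends of the path, in electronic energy at B3LYP-D3(BJ)/def2-SVP in the gas phase.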